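Start with the groups that sit on the reacting atoms in `C=C[N:8]=[N+:6]=[N-:7].CC(=O)O[CH:2]=[C:4](C)C>>C=C[N:8]1[N:6]=[N:7][C@H:2](OC(C)=O)[C:4]1(C)C`. As drawn, from left to right, this step is a 1,3-dipolar cycloaddition of an azide to an alkene. What does the azide carry? At one end of the chain N8, N6, N7 you find N8, which bears a vinyl group. N6 stands in the middle with a formal positive charge, and N7, at the other end, has a formal negative charge and carries no substituent. And the alkene? Its two carbons differ: C2 holds one hydrogen and the oxygen of an acetoxy group, while C4 holds two methyl groups. Which atoms join? You pair N8 with C4 and N7 with C2, and two bonds form: N8-C4 and N7-C2. What changes in the old bonds? N8-N6 drops to a single bond, and C4-C2 drops to a single bond. The product holds a ring of five atoms: N8, N6, N7, C2 and C4. It shows no formal charges, and C2 is drawn as a stereocentre. Barriers are told in electronic energy, at B3LYP-D3(BJ)/def2-SVP; the zero of every barrier is the separated molecules; nothing was optimised in a solvent model: the gas-phase geometries are kept, and the energy in such a model is computed on them as they are. This step's barrier is 15.8 kcal/mol in a conductor-like polarizable continuum model of acetonitrile and 14.2 kcal/mol in the SMD (solvation model based on density) continuum model of acetonitrile, and the shift is -1.6 kcal/mol. In the class as counted, 647 steps, the median shift of the barrier is -1.4 kcal/mol; eight of ten lie between -1.7 kcal/mol and -1.0 kcal/mol; this step belongs to those counted and lies within that span. With a further step of the class in view, take 1.4 kcal/mol off its barrier in the conductor-like model of acetonitrile to estimate the one in the SMD model of acetonitrile, the margin being 0.4 kcal/mol, the span's greatest distance from the median; no error of a continuum model is in that margin, only the spread of the shift. With this step's own numbers the rule reads 15.8 kcal/mol less 1.4 kcal/mol, or 14.4 kcal/mol, beside 14.2 kcal/mol computed in the SMD model of acetonitrile, and that leaves 0.2 kcal/mol, inside the margin; with nothing taken off the gap would be 1.6 kcal/mol.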